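In `C1CCC([C@H:8]2O[CH2:1][CH:2]=[CH:5]2)C1>>C1CCC([c:8]2o[cH:1][cH:2][cH:5]2)C1.[H][H]` the eye goes to the two ring carbons flanking the oxygen, C8 and C1, each carrying one of the named hydrogens, H8 and H1. The step drawn here, read from left to right, is a loss of dihydrogen from a five-membered ring (a 1,4-elimination across the ring). The ring of `[CH:2]1=[CH:5][C@@H:8](C2CCCC2)O[CH2:1]1` holds one oxygen and four carbons, with a double bond between C2 and C5 and the cyclopentyl group on C8. The products are `[cH:2]1[cH:1]o[c:8](C2CCCC2)[cH:5]1` and `[H][H]`. Two bonds break, H8-C8 and C1-H1, and one forms, H8-H1.

The forecaster reasoned that H8-C8 and C1-H1 would stretch at once, with their electrons flowing into the ring. It argued that both bonds would have to stretch before H8-H1 and the conjugated ring could repay that cost. The forecaster judged that the gain from the new ring should be limited. The forecaster assumed that the cyclopentyl group would help the developing character at C8 only slightly. It thought that lone-pair donation from the oxygen would weaken the neighbouring bonds to hydrogen a little. The forecaster concluded that the barrier should see no large lowering from either source. The forecaster expected H8-C8 and C1-H1 to be stretched at the transition state yet unbroken. It reasoned that bonding between H8 and H1 would develop quickly once the two hydrogens approached. The forecaster reasoned that bond breaking and bond making should be balanced at that point, and it concluded that the transition state would be central.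

The energies come next. The level is ωB97M-V/def2-TZVP//B3LYP-D3(BJ)/def2-SVP in the gas phase and the energies are given in free energy (low modes after Grimme, 1 M), unless something else is named; a barrier is counted from the reactant at its lowest located minimum. The calculation gives a reaction energy of 0.9 kcal/mol in free energy (low modes after Grimme, 1 M) between the separate, relaxed molecules of the two sides at ωB97M-V/def2-TZVP//B3LYP-D3(BJ)/def2-SVP in the gas phase. The climb comes out as a barrier in free energy (low modes after Grimme, 1 M) above the reactant at its lowest located minimum at ωB97M-V/def2-TZVP//B3LYP-D3(BJ)/def2-SVP in the gas phase that comes to 49.1 kcal/mol. The blind forecast of 42.0 kcal/mol for the barrier in free energy (low modes after Grimme, 1 M) above the reactant at its lowest located minimum at ωB97M-V/def2-TZVP//B3LYP-D3(BJ)/def2-SVP in the gas phase lies 7.1 kcal/mol under the calculated value.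

The geometry is the next question, starting with the bond between the two departing hydrogens. The separated product has H8-H1 measuring 0.76 Å at the product end of the path, and the saddle structure has H8-H1 measuring 1.06 Å at the transition state. For this distance, the forecast of 0.98 Å for H8-H1 is 0.08 Å shorter than the calculated value and counts as a hit.

The ring carbon next to C2 gives up H1. Its bond appears as C1-H1 measuring 1.11 Å at the reactant end of the path, and the optimised saddle structure has C1-H1 measuring 1.49 Å at the transition state. The forecast of 1.48 Å for C1-H1 is 0.01 Å shorter than the calculated value and counts as a hit.

On the other side of the oxygen the path has H8-C8 measuring 1.11 Å at the reactant end of the path, and the saddle structure has H8-C8 measuring 1.52 Å at the transition state. H8-C8 at the transition state, 1.52 Å, and C1-H1, 1.49 Å, are about the same.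

How far have the bonds come? The bond orders are of Wiberg's kind, in the IAO basis and the charges are IAO charges, at B3LYP-D3(BJ)/def2-SVP. For the two breaking bonds, the bond order of H8-C8 at the transition state, 0.45, and that of C1-H1, 0.47, are about the same. The bond joining the hydrogens shows a bond order of 0.42 for H8-H1 at the transition state. Within the ring the computed structure has a bond order of 1.22 for C8-C5 and a bond order of 1.24 for C2-C1, beside a bond order of 1.63 for C5-C2. H8-C8 has covered 51% of the way to its product bond order, and C1-H1 has covered 49% of the way to its product bond order. H8-C8 and C1-H1 are about equally far along at the transition state. H8-H1 has covered 42% of the way to its product bond order at the transition state. Along the path H8-C8 and C1-H1 change together, and along the path H8-C8 and H8-H1 change together. Along the path the bonds change in one stage. On average the three forming and breaking bonds stand at 47% of their change in bond order at the transition state. The blind forecast that the transition state would be central holds: this is a central transition state.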